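The bonds that have to be made and broken are read off the labelled reaction `[CH3:4][OH:9].COC[C:3](C(OC)OC)=[O:5]>>[CH2:4]=[O:9].COC[C@H:3](C(OC)OC)[OH:5]`. The step drawn here, read from left to right, is an uncatalysed transfer of two hydrogens from an alcohol to a carbonyl group. Methanol has C4 bonded to O9, to H4 and to two further hydrogens, and O9 carries H9. The ketone has C3 as its carbonyl carbon, doubly bonded to O5, which carries no hydrogen. On C3 stand a methoxymethyl group and a dimethoxymethyl group, whose carbon bears two methoxy groups and one hydrogen. Two bonds form, H4-C3 and H9-O5, and two break, H4-C4 and O9-H9. H4 passes from C4 to C3, and H9 passes from O9 to O5. C4-O9 rises to a double bond, which gives formaldehyde. C3-O5 drops to a single bond, which gives an alcohol with its hydroxyl group at O5. In that alcohol C3 bears four different groups: the former H4, the hydroxyl group, the methoxymethyl group and the dimethoxymethyl group. It is a stereocentre, and the product is drawn as a single configuration at C3. Every barrier here is an electronic energy at B3LYP-D3(BJ)/def2-SVP; as its zero a barrier has the separated molecules; the geometries are those optimised in the gas phase, and a solvent model enters by single-point energies on them. From the gas phase to a conductor-like polarizable continuum model of toluene this step's barrier goes from 18.2 kcal/mol to 19.9 kcal/mol: the change of medium shifts the barrier by +1.7 kcal/mol. Among the steps counted for the class, 249 in all, the median of the shifts is +1.4 kcal/mol, and +1.0 kcal/mol to +1.7 kcal/mol is the span of eight in ten; this step, itself counted, lies at the upper edge of that span. For a further step that belongs to this class, to get the barrier in the conductor-like model of toluene, add 1.4 kcal/mol to the one in the gas phase; the margin that goes with the estimate is 0.4 kcal/mol, the span's greatest distance from the median; the margin takes up the spread of the shift: how near a continuum model comes to a real solvent is another matter. On the present step 18.2 kcal/mol plus 1.4 kcal/mol comes out at 19.6 kcal/mol, while the conductor-like model of toluene gives 19.9 kcal/mol; the gap, 0.3 kcal/mol, lies inside the margin; had nothing been added, 1.7 kcal/mol would lie between the two. B3LYP-D3(BJ)/def2-SVP puts this step's gas-phase barrier too low: on the same geometries ωB97M-V/def2-TZVP gives 28.8 kcal/mol.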